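The diene `[CH2:4]=[CH:6]/[CH:9]=[CH:8]\Cl` carries a chlorine atom on its terminal carbon C8, while the other terminus, C4, is an unsubstituted methylene end. Its partner `O=C1[CH:2]=[CH:1]CO1` is a five-membered lactone in which the double bond C2-C1 lies inside the ring: C2 is joined to the carbonyl carbon, and C1 to the methylene group next to the ring oxygen. As drawn, C4-C2 forms and C8-C1 forms, C6-C9 rises to a double bond, and C4-C6, C9-C8 and C2-C1 each drop to a single bond. The product `O=C1OC[C@H:1]2[C@@H:8](Cl)[CH:9]=[CH:6][CH2:4][C@@H:2]12` is a cyclohexene sharing C1 and C2 with the lactone, with the chlorine-bearing C8 next to C1. The reacting atoms form a ring of six at the transition state, whose shape is exo.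

The forecaster reasoned that chlorine is a weak substituent that would do little to make the diene reactive. It reasoned that the carbonyl group next to the reacting double bond should make the lactone a fairly good partner for the filled orbital of the diene. From this pairing the forecaster expected a barrier typical of a moderately activated addition of this kind. For the reaction energy the forecaster argued that the exchange of two pi bonds for two sigma bonds should release much energy, and that C1 and C2 becoming tetrahedral in the small ring should help.

For the energies a convention is needed: the level is ωB97M-V/def2-TZVP//B3LYP-D3(BJ)/def2-SVP in the gas phase and the energies are given in electronic energy, unless something else is named; a barrier is counted from the separated molecules. The saddle point stands at a 27.5 kcal/mol barrier in electronic energy above the separated molecules at ωB97M-V/def2-TZVP//B3LYP-D3(BJ)/def2-SVP in the gas phase. On the height of this climb, the blind forecast of 22.0 kcal/mol for the barrier in electronic energy above the separated molecules at ωB97M-V/def2-TZVP//B3LYP-D3(BJ)/def2-SVP in the gas phase lies 5.5 kcal/mol under the calculated value. The product side comes out as a -41.6 kcal/mol reaction energy in electronic energy between the separate, relaxed molecules of the two sides at ωB97M-V/def2-TZVP//B3LYP-D3(BJ)/def2-SVP in the gas phase. The blind forecast of -35.0 kcal/mol for the reaction energy in electronic energy between the separate, relaxed molecules of the two sides at ωB97M-V/def2-TZVP//B3LYP-D3(BJ)/def2-SVP in the gas phase lies 6.6 kcal/mol over the calculated value.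

The same saddle point can be quoted with other values: on the geometries optimised at B3LYP-D3(BJ)/def2-SVP, the saddle point's and those of the minima on both sides, the barrier in electronic energy above the separated molecules in the gas phase comes to 19.8 kcal/mol at B3LYP-D3(BJ)/def2-SVP, 24.3 kcal/mol at M06-2X/6-311+G(d,p), 22.6 kcal/mol at PBE0-D3(BJ)/def2-TZVP and 27.5 kcal/mol at ωB97M-V/def2-TZVP. Against the level of the geometry, in electronic energy in the gas phase, the change from B3LYP-D3(BJ)/def2-SVP to M06-2X/6-311+G(d,p)//B3LYP-D3(BJ)/def2-SVP raises the barrier, counted from the separated molecules, by 4.5 kcal/mol. Likewise, in electronic energy in the gas phase, the change from B3LYP-D3(BJ)/def2-SVP to PBE0-D3(BJ)/def2-TZVP//B3LYP-D3(BJ)/def2-SVP raises the barrier, counted from the separated molecules, by 2.7 kcal/mol. The surroundings come next: going from the gas phase to a conductor-like polarizable continuum model of toluene at B3LYP-D3(BJ)/def2-SVP, in electronic energy, moves the barrier, counted from the separated molecules, by 0.6 kcal/mol, which counts as about the same. Going from the gas phase to the SMD (solvation model based on density) continuum model of toluene at B3LYP-D3(BJ)/def2-SVP, in electronic energy, moves the barrier, counted from the separated molecules, by 0.9 kcal/mol, which counts as about the same. Going from the gas phase to a conductor-like polarizable continuum model of acetonitrile at B3LYP-D3(BJ)/def2-SVP, in electronic energy, moves the barrier, counted from the separated molecules, by 0.9 kcal/mol, which counts as about the same. Finally, going from the gas phase to the SMD (solvation model based on density) continuum model of acetonitrile at B3LYP-D3(BJ)/def2-SVP, in electronic energy, moves the barrier, counted from the separated molecules, by 0.9 kcal/mol, which counts as about the same.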